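Look at what hangs on the reacting atoms in `c1ccc([C:2]#[N+:8][CH2-:9])cc1.c1cc([C:7]#[CH:3])co1>>c1ccc([C:2]2=[N:8][CH2:9][C:7](c3ccoc3)=[CH:3]2)cc1`: a phenyl group on C2 and a furan ring on C7, the furan joined through a ring carbon that has no bond to its oxygen.

The step drawn here, read from left to right, is a 1,3-dipolar cycloaddition of a nitrile ylide to an alkyne.

The ylide `c1ccc([C:2]#[N+:8][CH2-:9])cc1` is a three-atom chain of C2, N8 and C9. C2 carries the phenyl group and no hydrogen, and a triple bond ties it to N8. N8 has the formal plus charge and nothing beyond its two chain neighbours. C9 is a methylene end with two hydrogens and the formal minus charge. The alkyne `c1cc([C:7]#[CH:3])co1` brings a two-atom unit: C7 bears the furan ring, and C3 is the terminal carbon with its one hydrogen. Two bonds form, C2-C3 and C9-C7. The phenyl-bearing C2 ends up joined to the hydrogen-bearing alkyne carbon, and the methylene end to the furan-bearing one. C3-C7, triple in the alkyne, is a double bond in the product `c1ccc([C:2]2=[N:8][CH2:9][C:7](c3ccoc3)=[CH:3]2)cc1`. The carbon-nitrogen triple bond of the ylide is a double bond there as well, and both formal charges are gone. The product is a neutral five-membered ring with one nitrogen, with C9 as its methylene between N8 and C7.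

Every structure stays as optimised in the gas phase; a solvent model changes the energy alone; every barrier here is an electronic energy at B3LYP-D3(BJ)/def2-SVP; each barrier stands above the separated molecules. From the gas phase to a conductor-like polarizable continuum model of acetonitrile this step's barrier goes from 5.9 kcal/mol to 7.3 kcal/mol: a change of +1.4 kcal/mol. Looking at all 305 counted steps of this class, a median shift of +1.8 kcal/mol is found, and a span of +1.1 kcal/mol to +2.6 kcal/mol for eight of ten; this step is one of the counted; it lies within that span. For a further step that belongs to this class, the barrier in the gas phase plus 1.8 kcal/mol serves as the estimate of the one in the conductor-like model of acetonitrile; the margin on that is 0.8 kcal/mol (so far does the span reach from its median); the margin takes up the spread of the shift: how near a continuum model comes to a real solvent is another matter. With this step's own numbers the rule reads 5.9 kcal/mol plus 1.8 kcal/mol, or 7.7 kcal/mol, beside 7.3 kcal/mol computed in the conductor-like model of acetonitrile; the gap, 0.4 kcal/mol, lies inside the margin; had nothing been added, 1.4 kcal/mol would lie between the two.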